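We start at the butyl end of the drawing: `CCCCNc1nc(N)nc2c1[CH2:3][N:6]([C:5]([CH:4](C)[CH3:2])=[O:7])[CH2:1]C2`. The butyl chain runs into an amino nitrogen on a pyrimidine ring, which also carries a free amino group and shares an edge with a six-membered ring. That ring holds N6 between the methylenes C3 and C1. C3 bonds directly to the pyrimidine, at the carbon beside the one bearing the butylamino group, while C1 reaches the pyrimidine through one further methylene. On N6 sits the carbonyl carbon C5, which holds O7 and an isopropyl group, whose methine C4 bears C2 and a methyl. Our moving part is C5-N6. The motion is a turn about the bond from carbon to nitrogen in a tertiary amide. We take the forecast first and the calculation after it. Both energies and geometries were computed with OrbMol v2 (a neural network potential).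

The forecaster began with the amide link, where turning C5-N6 broke the donation of the nitrogen lone pair into the carbonyl, and set the cost at the usual level for a simple dialkyl amide in the gas phase. The branched isopropyl group crowded the planar form against the neighbouring ring methylene and the twist relieved that, so the barrier was shaded down a little, while the easily pyramidalising ring nitrogen and the mildly withdrawing C3 were judged to change little. C1 and C3 looked like secondary carbons of like bulk, which left only a small gap between the rotamers. The difference was traced to the surroundings of C3: the butylamino hydrogen probably pointed that way, O7 beside C3 could feel a weak long-range attraction, and the isopropyl group stayed away from the crowded aromatic edge. In the end state that contact was lost, which put the end slightly above the start. At the saddle, the lost conjugation was taken to stretch C5-N6 noticeably.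

Now we open the calculation. The potential stands in for ωB97M-V in def2-TZVPD. Next comes our reference point. Barriers count from the starting minimum, in gas-phase electronic energy, save where noted. We locate a saddle point 14.4 kcal/mol above the start in electronic energy. A single starting conformer underlies the barrier. The guess for the barrier in electronic energy, 15.0 kcal/mol, ended up 0.6 kcal/mol too high. Adding thermal terms, we reach a free energy barrier of 14.2 kcal/mol at 298 K (low modes treated after Grimme). We also read off a barrier of 11.2 kcal/mol in electronic energy for the way back. The end lies 3.2 kcal/mol above the start in electronic energy. In free energy at 298 K the end lies at 3.3 kcal/mol against the start. For end minus start in electronic energy the forecast was 0.9 kcal/mol, 2.3 kcal/mol too low.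

We turn to the geometry. The side of O7 is held by C3 in the starting form and by C1 in the final form. The dihedral angle O7-C5-N6-C3 runs from about 5° through 65° at the top of the barrier to about -165°. The dihedral angle O7-C5-N6-C1 runs from about 175° in the starting form to -57° at the top of the barrier and to about -10° in the final form. At the top of the barrier C3 and C1 straddle the carbonyl plane and lean toward O7. C5-N6 runs from 1.37 Å in the starting form to 1.45 Å at the top of the barrier and to 1.37 Å in the final form. The forecast of 1.45 Å for the axis at the saddle point met the computed value. The sum of the three bond angles at N6 moves from 359° through about 330° at the top of the barrier to 355°. In the starting form C5-O7 is 1.22 Å, at the top of the barrier 1.20 Å, in the final form 1.22 Å. At the top of the barrier C5-C4 stands at 1.51 Å; it is 1.52 Å in the starting form and 1.53 Å in the final form. The group joined through C5-C4 turns as well. At the top of the barrier the torsion angle N6-C5-C4-C2 comes to -175°; it is about -80° in the starting form and about 55° in the final form. Just one of the two paths over the top was computed.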